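Before any energies, I look at what hangs on the atoms that have to react. In `C[C:5](C#N)=[N+:8]=[N-:9]` the carbon C5 carries a methyl group and a cyano group, and it is double-bonded to N8, which is double-bonded to the terminal N9; N8 bears the plus charge and N9 the minus. In `N#CC[N:2]=[CH2:4]` the methylene end C4 is double-bonded to N2, and N2 carries a cyanomethyl group. Written out, the reaction is `C[C:5](C#N)=[N+:8]=[N-:9].N#CC[N:2]=[CH2:4]>>C[C@@:5]1(C#N)[N:8]=[N:9][N:2](CC#N)[CH2:4]1`. The step drawn here, read from left to right, is a 1,3-dipolar cycloaddition of a diazo compound to an imine.

Two bonds form, C5-C4 and N9-N2. C5-N8 drops to a single bond. C4-N2 drops to a single bond as well. The product is a five-membered ring of C5, N8, N9, N2 and C4, with the methyl and cyano groups still on C5 and the cyanomethyl group still on N2. The saddle point and the minima on both sides were optimised at B3LYP-D3(BJ)/def2-SVP in the gas phase, and each other level here is a single point on those structures. For someone planning this step, two things stay open. How high is the barrier at each level, and how far does it shift from one level to another? What reaction energy comes with each level?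

What follows is electronic energy at B3LYP-D3(BJ)/def2-SVP in the gas phase, with each barrier counted from the separated molecules, wherever nothing else is named. Take the shifts one level at a time. Going from B3LYP-D3(BJ)/def2-SVP to B3LYP/6-31G(d)//B3LYP-D3(BJ)/def2-SVP, in electronic energy in the gas phase, raises the barrier, counted from the separated molecules, by 6.1 kcal/mol. Next, going from B3LYP-D3(BJ)/def2-SVP to ωB97X-D/6-311+G(d,p)//B3LYP-D3(BJ)/def2-SVP, in electronic energy in the gas phase, raises the barrier, counted from the separated molecules, by 3.1 kcal/mol. After that, going from B3LYP-D3(BJ)/def2-SVP to ωB97X-D/def2-TZVP//B3LYP-D3(BJ)/def2-SVP, in electronic energy in the gas phase, raises the barrier, counted from the separated molecules, by 5.3 kcal/mol. Last, going from B3LYP-D3(BJ)/def2-SVP to M06-2X/def2-TZVP//B3LYP-D3(BJ)/def2-SVP, in electronic energy in the gas phase, raises the barrier, counted from the separated molecules, by 4.7 kcal/mol.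

Now the barriers themselves, in the same order. The starting figure for this step is a 15.2 kcal/mol barrier in electronic energy above the separated molecules at B3LYP-D3(BJ)/def2-SVP in the gas phase. The next figure is a 21.3 kcal/mol barrier in electronic energy above the separated molecules at B3LYP/6-31G(d)//B3LYP-D3(BJ)/def2-SVP in the gas phase. Then comes an 18.3 kcal/mol barrier in electronic energy above the separated molecules at ωB97X-D/6-311+G(d,p)//B3LYP-D3(BJ)/def2-SVP in the gas phase. After that comes a 20.5 kcal/mol barrier in electronic energy above the separated molecules at ωB97X-D/def2-TZVP//B3LYP-D3(BJ)/def2-SVP in the gas phase. The list closes with a 19.9 kcal/mol barrier in electronic energy above the separated molecules at M06-2X/def2-TZVP//B3LYP-D3(BJ)/def2-SVP in the gas phase.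

Now the two sides of the reaction, going through the levels once more. The step starts here from a -23.7 kcal/mol reaction energy in electronic energy between the separate, relaxed molecules of the two sides at B3LYP-D3(BJ)/def2-SVP in the gas phase. The next entry is a -18.5 kcal/mol reaction energy in electronic energy between the separate, relaxed molecules of the two sides at B3LYP/6-31G(d)//B3LYP-D3(BJ)/def2-SVP in the gas phase. Then comes a -27.9 kcal/mol reaction energy in electronic energy between the separate, relaxed molecules of the two sides at ωB97X-D/6-311+G(d,p)//B3LYP-D3(BJ)/def2-SVP in the gas phase. After that comes a -25.5 kcal/mol reaction energy in electronic energy between the separate, relaxed molecules of the two sides at ωB97X-D/def2-TZVP//B3LYP-D3(BJ)/def2-SVP in the gas phase. The last entry is a -23.6 kcal/mol reaction energy in electronic energy between the separate, relaxed molecules of the two sides at M06-2X/def2-TZVP//B3LYP-D3(BJ)/def2-SVP in the gas phase.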